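Which bonds change in the step `O=[C:1]=[CH2:5].FC[C:2]#[CH:9]>>O=[C:1]1[CH2:5][CH:9]=[C:2]1CF`, and what stands at its reacting atoms? The ketene `[CH2:5]=[C:1]=O` has C1 doubly bonded to oxygen and also doubly bonded to the methylene carbon C5, which carries two hydrogens. The alkyne `[CH:9]#[C:2]CF` has a fluoromethyl group on C2, and the other carbon of its triple bond, C9, bears one hydrogen. As drawn, from left to right, this step is a [2+2] cycloaddition of a ketene with an alkyne to a cyclobutenone. Two bonds are new on the product side: C5-C9 joins the methylene end of the ketene to the hydrogen-bearing end of the alkyne, and C1-C2 joins the central carbon of the ketene to the substituted end. C5-C1 drops to a single bond, and C2-C9 drops to a double bond. No pair of atoms joined in the reactants comes apart. The product `O=[C:1]1[CH2:5][CH:9]=[C:2]1CF` has a four-membered ring, in which the carbonyl carbon C1 stands between C5 and the fluoromethyl-bearing C2. A reaction energy is the difference between the separate, relaxed molecules of the two sides; all energies are electronic energies in the gas phase; only the level of the energy changes: the geometries are those of B3LYP-D3(BJ)/def2-SVP. For this step the calculation gives a reaction energy of -43.1 kcal/mol at B3LYP-D3(BJ)/def2-SVP and of -35.8 kcal/mol at B3LYP-D3(BJ)/def2-TZVP: the reaction energy shifts by +7.3 kcal/mol. Among the 76 steps counted for this class, shifts run from +5.9 kcal/mol to +8.0 kcal/mol in eight cases of ten, with a median of +7.1 kcal/mol; among those counted, this step lies inside that span. Given a further step of the class, add 7.1 kcal/mol to the value at B3LYP-D3(BJ)/def2-SVP, and the result estimates its reaction energy at B3LYP-D3(BJ)/def2-TZVP, give or take 1.2 kcal/mol (how far the span above reaches from its median); what the margin covers is the shift's spread among the counted steps, not the error of either level. Worked on this step, -43.1 kcal/mol plus 7.1 kcal/mol makes -36.0 kcal/mol; at B3LYP-D3(BJ)/def2-TZVP the calculation gives -35.8 kcal/mol; 0.2 kcal/mol apart, inside the margin.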